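In the sulfoxide `O=[S:2](C(F)F)C(F)F`, S2 carries a doubly bonded oxygen and two difluoromethyl groups. In the peracid `[O:4]=[C:8]([O:5][OH:7])c1cc(F)cc(F)c1`, C8 carries the doubly bonded O4, the singly bonded O5 and a benzene ring with fluorine at both meta positions. O5 is joined to O7, and O7 carries H7. The two sides are set against each other in the labelled reaction `O=[S:2](C(F)F)C(F)F.Fc1cc(F)cc([C:8](=[O:4])[O:5][OH:7])c1>>O=[S:2](C(F)F)(C(F)F)=[O:7].Fc1cc(F)cc([C:8]([OH:4])=[O:5])c1`. The step drawn here, read from left to right, is an oxidation of a sulfoxide to a sulfone by a peracid. The barrier is computed for the neutral sulfoxide and the neutral peracid in the gas phase, so it gives no rate, and this step alone does not show how a sulfoxide compares with its sulfide.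

Comparing the two sides atom by atom, O7 leaves O5 and ends on S2, which then bears two oxygens and the same two difluoromethyl groups. H7 leaves O7 and ends on O4. Two bonds form, S2-O7 and H7-O4, and two break, O7-O5 and O7-H7. At C8 the drawing exchanges the roles of the two carbon-oxygen bonds: C8-O4 drops to a single bond, and O5-C8 rises to a double bond. The ring and its fluorine atoms stand outside these changes as drawn; the carboxylic acid carries O4 with the former H7 as its hydroxyl group and O5 as its carbonyl oxygen.

Unless something else is named, an energy here is an electronic energy at B3LYP-D3(BJ)/def2-SVP in the gas phase and a barrier is counted from the complex of the two partners. By bond order is meant the Wiberg bond order in the IAO basis. The path has a single stage.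

O7 carries S2-O7, O7-O5 and O7-H7, and these are the bonds to look at on the climb: 24% into the stretch of the path in which the bonds change, the electronic energy at B3LYP-D3(BJ)/def2-SVP in the gas phase stands at 14.5 kcal/mol above the complex of the two partners; S2-O7 is 2.24 Å long (bond order 0.15), H7-O4 is 1.63 Å long (0.14), O7-H7 is 1.00 Å long (0.71), O7-O5 is 1.56 Å long (0.81). Where does the transition state lie? 51% of the stretch of the path in which the bonds change lies before the transition state. How high does the path reach? The calculation gives a barrier that comes to 20.1 kcal/mol in electronic energy above the complex of the two partners at B3LYP-D3(BJ)/def2-SVP in the gas phase. Beside it stands a barrier that comes to 30.3 kcal/mol in electronic energy above the complex of the two partners at ωB97M-V/def2-TZVP//B3LYP-D3(BJ)/def2-SVP in the gas phase. How far have the forming and breaking bonds changed at the transition state? At the transition state the four forming and breaking bonds stand, on average, at 30% of their change in bond order; under 40% counts as early and over 60% as late, so it is early; the per cent of the stretch measures something else, the place on the way.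

Do the bonds change together or one after the other? Along the path H7-O4 lags behind O7-O5, and along the path O7-H7 lags behind O7-O5. Along the path H7-O4 and O7-H7 change together. The new bond at sulfur is S2-O7: S2-O7 has made half of its change by 64% of the stretch of the path in which the bonds change.

H7 now stands between O7 and O4, and H7-O4 and O7-H7 are the bonds to look at: 97% into the stretch of the path in which the bonds change, the electronic energy at B3LYP-D3(BJ)/def2-SVP in the gas phase stands at 16.1 kcal/mol below the complex of the two partners; S2-O7 is 1.63 Å long (bond order 1.00), H7-O4 is 1.00 Å long (0.70), O7-H7 is 1.59 Å long (0.15), O7-O5 is 2.21 Å long (0.05). The path goes on beyond the point at 97% of that stretch: the energy there is still 40.0 kcal/mol above the minimum at the product end of the path. The calculation gives a -56.1 kcal/mol reaction energy in electronic energy between the minima at the two ends of the path at B3LYP-D3(BJ)/def2-SVP in the gas phase. Oxidised sulfur needs a larger basis than def2-SVP. This step's reaction energy is better taken from ωB97M-V/def2-TZVP, which on the same geometries gives -69.5 kcal/mol.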